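What can be read off the structures as drawn, before any energy is trusted? Which groups sit on or next to the reacting atoms? The nitro member is drawn as `O=C1CC[N+:8](=[CH2:1])[N-:9]1.O=[N+]([O-])[CH:3]=[CH2:4]>>O=C1CC[N:8]2[CH2:1][C@@H:3]([N+](=O)[O-])[CH2:4][N:9]12`. The ring partner in both members is `O=C1CC[N+:8](=[CH2:1])[N-:9]1`, a five-membered ring. Its methylene end C1 is double-bonded to the positively charged ring nitrogen N8, and N8 is bonded to the negatively charged N9, which stands next to the ring carbonyl group. The alkene is `C=C[N+](=O)[O-]` in one member and `C=CC` in the other.

What exactly has been changed? One group, nitro in one member and methyl in the other, and it stands on C3. Its neighbour C4 carries hydrogens alone. C3 is itself a reacting atom: C1-C3 forms, and N9-C4 forms in the same step.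

What would one predict from these drawings alone? The forecaster reasoned that N9 is the nucleophilic end and that the barrier depends on how well the alkene accepts electron density at C4. It reasoned that the methyl group would give no stabilization to charge at C3. It reasoned that the nitro group would make C4 strongly electrophilic and would spread that charge into its oxygens. The forecaster concluded that the nitro member would have the lower barrier. It also guessed a size for the gap between the two.

The setting, unless another is named: electronic energy, ωB97M-V/def2-TZVP//B3LYP-D3(BJ)/def2-SVP, the gas phase, with a barrier measured from the separated molecules. The blind forecast that the nitro member would have the lower barrier holds: the barrier in electronic energy above the separated molecules at ωB97M-V/def2-TZVP//B3LYP-D3(BJ)/def2-SVP in the gas phase for the methyl member, 12.6 kcal/mol, is higher than that for the nitro member, 0.6 kcal/mol. On the size of the gap, the blind forecast of 8.0 kcal/mol for the gap by which the nitro member would lie below the other, both barriers taken in electronic energy above the separated molecules at ωB97M-V/def2-TZVP//B3LYP-D3(BJ)/def2-SVP in the gas phase, came out 4.0 kcal/mol too small. Stated from one member to the other, the barrier in electronic energy above the separated molecules at ωB97M-V/def2-TZVP//B3LYP-D3(BJ)/def2-SVP in the gas phase of the nitro member lies 12.0 kcal/mol below that of the methyl member. A sceptic asks for a second energy reading of these two barriers. Here the barrier in electronic energy above the separated molecules at B3LYP-D3(BJ)/def2-SVP in the gas phase for the nitro member, -4.1 kcal/mol, is lower than that for the methyl member, 7.9 kcal/mol.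

What has to be known next is how each transition state is built. The optimised structures are endo in both members. By bond order is meant the Wiberg bond order in the IAO basis, at B3LYP-D3(BJ)/def2-SVP. Where on the path do these structures stand? The transition state is early in both members.

The varied group stands on C3. The bond to ask about is therefore the one that reaches C3 itself. How far has C1-C3 come? The share of its change in bond order that C1-C3 has made at the transition state of the nitro member, 22%, is smaller than that at the transition state of the methyl member, 41%. And N9-C4, at the other alkene carbon? The share of its change in bond order that N9-C4 has made at the transition state of the nitro member, 50%, is larger than that at the transition state of the methyl member, 31%. Within the nitro member, at the transition state of the nitro member, C1-C3 is less advanced than N9-C4.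

Could these two shares simply cancel? Look at the two forming bonds as a pair: the mean share of their change in bond order that the two forming bonds have made at the transition state of the methyl member, 36%, and that at the transition state of the nitro member, 36%, are about the same. How evenly do they change? The synchronicity at the transition state of the methyl member, 0.87, is larger than that at the transition state of the nitro member, 0.61. And where does the step end? The reaction energy in electronic energy between the separate, relaxed molecules of the two sides at ωB97M-V/def2-TZVP//B3LYP-D3(BJ)/def2-SVP in the gas phase for the methyl member, -44.5 kcal/mol, is higher than that for the nitro member, -45.7 kcal/mol.

Does the progress of a forming bond go along with the barrier here?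

In this pair the lower barrier in electronic energy above the separated molecules at ωB97M-V/def2-TZVP//B3LYP-D3(BJ)/def2-SVP in the gas phase goes with the larger share of its change in bond order that N9-C4 has made at the transition state.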